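`COC(=O)C[N+:3](=[CH2:9])[O-:2].N#CC[CH:7]=[CH2:6]`

Look with me at the ring of atoms in which the bonds change: C9, N3, O2, C6 and C7, five atoms that make up the ring of reacting atoms at the saddle point, which is endo. Where do these atoms come from? Three of them belong to `COC(=O)C[N+:3](=[CH2:9])[O-:2]`, where C9 is a methylene end doubly bonded to N3, N3 bears the formal positive charge and O2 the formal negative one. The other two belong to `N#CC[CH:7]=[CH2:6]`, the C7-C6 double bond with a cyanomethyl group on C7.

What has to happen on the way to `COC(=O)C[N:3]1[CH2:9][C@@H:7](CC#N)[CH2:6][O:2]1`? C9-C7 forms and O2-C6 forms. C9-N3 drops to a single bond, and C7-C6 drops to a single bond as well. You can read off the product that the cyanomethyl group ends up on the ring carbon next to C9, while the unsubstituted C6 is joined to oxygen.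

Now you need an energy, and an energy always belongs to a level. Here is the convention: what follows is electronic energy at B3LYP-D3(BJ)/def2-SVP in the gas phase wherever nothing else is named, with each barrier counted from the separated molecules. The geometries were optimised at that level; every other level named below is a single point on them.

How high is the saddle point at the geometry's own level? The calculation finds a barrier of 3.5 kcal/mol in electronic energy above the separated molecules at B3LYP-D3(BJ)/def2-SVP in the gas phase. And the reaction energy there? The ring closure comes with a -35.2 kcal/mol reaction energy in electronic energy between the separate, relaxed molecules of the two sides at B3LYP-D3(BJ)/def2-SVP in the gas phase.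

What does the next level say of the same step? You get a barrier of 11.9 kcal/mol in electronic energy above the separated molecules at B3LYP/6-31G(d)//B3LYP-D3(BJ)/def2-SVP in the gas phase. As for the shift, going from B3LYP-D3(BJ)/def2-SVP to B3LYP/6-31G(d)//B3LYP-D3(BJ)/def2-SVP, in electronic energy in the gas phase, raises the barrier, counted from the separated molecules, by 8.3 kcal/mol. Beside it stands a -30.3 kcal/mol reaction energy in electronic energy between the separate, relaxed molecules of the two sides at B3LYP/6-31G(d)//B3LYP-D3(BJ)/def2-SVP in the gas phase.

Which level remains? For the last one the result is a barrier of 9.9 kcal/mol in electronic energy above the separated molecules at B3LYP-D3(BJ)/def2-TZVP//B3LYP-D3(BJ)/def2-SVP in the gas phase, with a -27.4 kcal/mol reaction energy in electronic energy between the separate, relaxed molecules of the two sides at B3LYP-D3(BJ)/def2-TZVP//B3LYP-D3(BJ)/def2-SVP in the gas phase. Set against the geometry's own level, going from B3LYP-D3(BJ)/def2-SVP to B3LYP-D3(BJ)/def2-TZVP//B3LYP-D3(BJ)/def2-SVP, in electronic energy in the gas phase, raises the barrier, counted from the separated molecules, by 6.3 kcal/mol.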